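Nothing here is taken on trust, and the drawings come first. The first reaction is `[H]/N=C(\O[CH:5]=O)[CH:2]=[O:1]>>[H]/N=C1\O[C:5](=O)[O:1][CH2:2]1`, and the second reaction is `C/[CH:11]=[CH:6]/O[N:4](C)[C:9](N)=O>>C[CH:11]([C:9](N)=O)[CH:6]1O[N:4]1C`. How great is the gap between the barrier of the formate ester that closes to a cyclic carbonate and the barrier of the alkenyloxy urea that closes to an oxaziridine, in electronic energy and in free energy?

Begin with what anyone can check by eye. The reactant of the first reaction is built round one imine carbon. That carbon carries the imine nitrogen with its hydrogen, an aldehyde group, and an oxygen that leads on to a formyl group, a formate ester at that oxygen. In the aldehyde group, C2 is the carbon and O1 the oxygen. In the formyl group, C5 is the carbon and H5 its hydrogen. The hydrogens of this molecule sit on the imine nitrogen, on C2 and on C5.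

Now follow the labels. H5 has to leave C5 and arrive at C2: C5-H5 breaks and C2-H5 forms. O1 goes to C5 in the same step: C5-O1 forms, and C2-O1 drops to a single bond. Count the ring at the end and it has five members: the imine carbon, the ester oxygen, C5, O1 and C2. C5 now bears three oxygens, two in the ring and one carbonyl oxygen, and that is the carbonate. C2 has become a methylene group. The aldehyde group and the formyl group are gone, while the imine nitrogen and its hydrogen stand outside the ring, untouched.

The reactant of the second reaction is read the same way. A methyl group stands on C11, a double bond joins C11 to C6, and C6 carries an oxygen. That oxygen leads to N4, which bears a methyl group and a carbamoyl group. C9 is the carbon of the carbamoyl group, with its carbonyl oxygen and its amino group. The hydrogens of this molecule sit on the two methyl groups, on C6, on C11 and on the amino group.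

Here the labels tell a different tale. C9 has to leave N4 and arrive at C11: N4-C9 breaks and C9-C11 forms. N4 turns to C6: N4-C6 forms, and C6-C11 drops to a single bond. C6, N4 and the oxygen between them now make a three-membered ring, the oxaziridine, with the methyl group still on N4. C11 keeps its methyl group and its hydrogen and now holds the carbamoyl group as well, an amide on a side chain of the ring.

Side by side, the two drawings share some things. In each, four named atoms carry all the changes, something shifts from one atom to another, a double bond ends as a single bond, and a new ring appears. Neither drawing carries a formal charge. They part on what shifts, a hydrogen in the first reaction and a carbamoyl group in the second reaction. They part on the ring as well, five-membered against three-membered, and on the elements at the new bonds.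

Before trusting the pairing, check its terms: in the first reaction a hydrogen is among the atoms whose bonds form or break, in the second reaction none is; both start from one molecule and end as one; the two are paired because their electronic barriers lie within 5.0 kcal/mol, their heavy atoms within three, they share no molecule and are not of one class. The level is ωB97M-V/def2-TZVP on geometries from B3LYP-D3(BJ)/def2-SVP in the gas phase throughout; each barrier is counted from the minimum at the reactant end of the path. Temperature 298.15 K; zero-point and thermal terms from a frequency calculation at B3LYP-D3(BJ)/def2-SVP. The barrier of the first reaction, kind by kind, in kcal/mol: 74.6 (electronic energy), 71.6 (with zero-point energy), 70.9 (enthalpy), 72.6 (free energy, harmonic, 1 atm), 72.5 (free energy, low modes after Grimme, 1 M). From electronic energy to free energy, the second reaction's barrier in kcal/mol reads 74.0 (electronic energy), 72.1 (zero-point energy added), 71.5 (enthalpy), 73.8 (free energy, harmonic, 1 atm), 73.1 (free energy, low modes after Grimme, 1 M). A move of the standard state from 1 atm to 1 M changes neither free-energy barrier: one species goes in and one saddle point comes out in each reaction. Apart from the standard state, the last step moves the first reaction's barrier by about -0.2 and the second's by about -0.7 kcal/mol: the low modes' treatment after Grimme. In electronic energy and in free energy (low modes after Grimme, 1 M) alike the two barriers lie within 1.0 kcal/mol of each other. Zero-point energy changes the first reaction's barrier less the second's by -1.1, the step to enthalpy by -0.1, the step to free energy by -0.6 and the last step by +0.6 kcal/mol: -1.2 kcal/mol in all, from +0.6 kcal/mol in electronic energy to -0.6 kcal/mol in free energy (low modes after Grimme, 1 M); a plus raises the first reaction's barrier against the second's. No other step moves the gap as far as zero-point energy does; that step leads in 74 of every 100 pairs of this kind (a hydrogen at the changing bonds in one reaction alone; both from one molecule to one) chosen as this one is, computed alike, in which one step leads at all; what zero-point energy gives, the last step takes back in part. With zero-point energy the first reaction's barrier changes by -3.0 and the second reaction's by -1.9 kcal/mol: the lower step is the first reaction's. C5-H5 sits in the formyl group of the formate ester, one oxygen away from the imine carbon. As drawn, the first reaction starts with three bonds to hydrogen, the second with ten. Above 2,500 cm-1 the first reaction has three modes in the reactant and two at the saddle point, the second ten and ten; in both the first count equals the number of bonds to hydrogen atoms; the first reaction has one such mode fewer at its saddle point and one bond to hydrogen that breaks, C5-H5; the second reaction has none fewer and none that breaks. The modes above 2,500 cm-1 move the first reaction's barrier by -4.2 and the second's by -0.4 kcal/mol: the first reaction's part is the lower; all other modes together move the first's by +1.2 and the second's by -1.5 kcal/mol. As in 79 of 100 pairs of this kind, the reaction with a hydrogen among the atoms whose bonds form or break has the lower zero-point step; this share is counted over all pairs of the kind, and asks only which zero-point step is the lower. The modes above 2,500 cm-1 are the stretches of the bonds to hydrogen; in the first reaction the hydrogen whose bond breaks has no such stretch at the saddle point, and that stretch's zero-point energy comes off the barrier; the modes above 2,500 cm-1 put 3.8 kcal/mol between the two zero-point steps, and all other modes together close 2.7 kcal/mol of that gap again.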